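`Fc1cccc([C:2]([C:4]2=[C:9]([CH3:8])CCC2)=[O:1])c1>>Fc1cccc(/[C:2](=[C:4]2\CCC[C:9]2=[CH2:8])[OH:1])c1`

`c1cncc([C:2]([C:4]2=[C:9]([CH3:8])CCC2)=[O:1])c1>>c1cncc(/[C:2](=[C:4]2\CCC[C:9]2=[CH2:8])[OH:1])c1`

The pair shown is made of two reactions of a single class: each time, from left to right as drawn, a [1,5] sigmatropic shift of hydrogen from a methyl group, cis to the carbonyl group, to the oxygen of an enone or enal, giving a dienol.

The 3-fluorophenyl member and the 3-pyridyl member are built on the same core. On the left-hand side of each stands a five-membered carbon ring with a double bond between C4 and C9. C9 carries a methyl group, whose carbon is C8 and which holds H8. C4 carries the ketone carbon C2, which is double-bonded to O1. On the right-hand side of each stands the dienol: C8 is a methylene end on C9, and C2 bears a hydroxyl group made up of O1 and the former H8. The bond changes are the same in both members. H8-O1 is the new bond, and H8-C8 is lost. C8-C9 rises to a double bond. C4-C2 rises to a double bond. C9-C4 drops to a single bond. C2-O1 drops to a single bond. The one group that differs is the aromatic ring on C2: a benzene ring bearing fluorine in the 3-fluorophenyl member, a pyridine ring in the 3-pyridyl member. On both sides of each reaction this ring is bonded directly to C2, an atom whose bonds change; C2 is the ketone carbon on the left and the hydroxyl-bearing carbon on the right. The fluorine-bearing carbon of the one member and the ring nitrogen of the other stand further off: one ring carbon separates each from the ring carbon bound to C2.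

One definition serves both members: right-hand side less left-hand side, taken between the reactant and the product, each at its lowest located minimum; which member has the lower, that is the more negative, reaction energy is said only for differences above 1.0 kcal/mol; only the medium changes; the reaction energies stay electronic and at B3LYP-D3(BJ)/def2-SVP; structures are not part of the comparison: reactants and products are the gas-phase ones in both media.

For the reaction energy in the gas phase the calculation returns 12.1 kcal/mol for the 3-fluorophenyl member and 11.3 kcal/mol for the 3-pyridyl member, 0.8 kcal/mol from each other: no lower member is named.

In a conductor-like polarizable continuum model of acetonitrile the reaction energy of the 3-fluorophenyl member is 13.3 kcal/mol and that of the 3-pyridyl member 12.2 kcal/mol; the two differ by 1.1 kcal/mol, with the 3-pyridyl member the lower.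

The difference, the 3-pyridyl member's reaction energy less the 3-fluorophenyl member's, is what a formal exchange would cost or give: the 3-pyridyl member's reaction forwards together with the 3-fluorophenyl member's backwards.

As the medium changes, the 3-fluorophenyl member's reaction energy shifts by +1.2 kcal/mol, the 3-pyridyl member's by +0.9 kcal/mol; the difference was -0.8 kcal/mol and becomes -1.1 kcal/mol: a change of 0.3 kcal/mol.

Within the class (148 counted pairs from 120 reactions), one reaction energy shifts by 1.1 kcal/mol and a pair's difference by 0.3 kcal/mol (median sizes); in eight pairs out of ten the difference changes by 0.7 kcal/mol at most; a lower member can be named in the gas phase in 89 pairs: in the conductor-like model of acetonitrile the same member is lower in 85, the other in none, and the call is too close in 4; this pair is one of the pairs counted for the class.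

If a further pair from the class is to be judged, no correction is applied: the difference in the gas phase is taken over in the conductor-like model of acetonitrile, and eight times out of ten that misses by 0.7 kcal/mol or less; of the 89 ranked pairs the ranking survives in 85; single reaction energies are shifted at least twice as much, 1.1 kcal/mol against 0.3 kcal/mol in the median; the accuracy of the continuum model is not what these counts test.

For this pair the rule is off by 0.3 kcal/mol, a miss within the 0.7 kcal/mol that covers eight pairs in ten; no ranking can be given in the gas phase; in the conductor-like model of acetonitrile the 3-pyridyl member is the lower.

How often such an estimate holds was counted on some computed cases of the class; for further cases it may hold less often.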